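`C[C:1]#[N+:2][CH2-:4].C[C:5]#[C:9]c1ccccc1F`

Both reactions start from the same alkyne, `C[C:5]#[C:9]c1ccccc1F`, in which C5 bears a methyl group and C9 an ortho-fluorophenyl ring. Its partner in both is a chain of three atoms, with C1 triply bonded to N2 and N2 bonded to the methylene end C4. The methyl member runs as `C[C:1]#[N+:2][CH2-:4].C[C:5]#[C:9]c1ccccc1F>>C[C:1]1=[N:2][CH2:4][C:5](C)=[C:9]1c1ccccc1F`, the hydrogen member as `[CH:1]#[N+:2][CH2-:4].C[C:5]#[C:9]c1ccccc1F>>C[C:5]1=[C:9](c2ccccc2F)[CH:1]=[N:2][CH2:4]1`. In both, two bonds form, C1-C9 and C4-C5. Each product is drawn with a five-membered ring. That ring has double bonds between C1 and N2 and between C5 and C9.

One group differs: the group on C1, which is hydrogen in one member and methyl in the other. C1 is itself a reacting atom, one end of the new bond C1-C9, and it lies two bonds from C4, the other end of the chain. How high is the barrier with each group on C1? Does the group alter the bond that forms at its own atom, the bond that forms at the methylene end, or both? And where does each reaction end?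

Throughout, barriers are counted from the separated molecules; unless something else is named they are given in electronic energy, in the gas phase, at ωB97M-V/def2-TZVP//B3LYP-D3(BJ)/def2-SVP. On the barrier itself, going from the hydrogen member to the methyl member lowers the barrier in electronic energy above the separated molecules at ωB97M-V/def2-TZVP//B3LYP-D3(BJ)/def2-SVP in the gas phase by 2.7 kcal/mol, from 11.1 kcal/mol to 8.4 kcal/mol.

The transition state of each member comes next. By bond order is meant the Wiberg bond order in the IAO basis, at B3LYP-D3(BJ)/def2-SVP. The question goes to C1-C9, the new bond at the atom that carries the varied group. How long is it at the saddle point, and how far have the two new bonds come? The two members are about the same in the C1-C9 distance, the share of its change in bond order that C1-C9 has made and the share of its change in bond order that C4-C5 has made, all at the transition state. As for the length of C4-C5, the new bond at the methylene end, C4-C5 at the transition state of the methyl member, 2.47 Å, is longer than that bond at the transition state of the hydrogen member, 2.42 Å.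

Within each structure, how do the two new lengths stand against each other? C4-C5 at the transition state of the hydrogen member, 2.42 Å, is shorter than C1-C9, 2.47 Å, while C1-C9 at the transition state of the methyl member, 2.49 Å, and C4-C5, 2.47 Å, are about the same. Along the reaction path, the transition state is early in both members.

Then comes the end of the reaction, the closed ring: the reaction energy in electronic energy between the separate, relaxed molecules of the two sides at ωB97M-V/def2-TZVP//B3LYP-D3(BJ)/def2-SVP in the gas phase for the methyl member, -95.9 kcal/mol, is lower than that for the hydrogen member, -93.9 kcal/mol. A second pair of barriers completes the comparison: the barrier in electronic energy above the separated molecules at B3LYP-D3(BJ)/def2-SVP in the gas phase for the hydrogen member, 8.7 kcal/mol, is higher than that for the methyl member, 5.2 kcal/mol.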